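The question: which bonds change between the labelled atoms in `C[C:9](C)=[C:6]=O.CC(C)C=[C:7]=[O:3]>>CC(C)/C=[C:7]1/[C:9](C)(C)[C:6](=O)[O:3]1`, and what correction does the barrier of this step take, with what margin for a further reaction of its class?

Both reactants are ketenes, and their substituents stand on the carbon at the far end of the chain from the oxygen. In `C[C:9](C)=[C:6]=O`, dimethylketene, C9 carries two methyl groups and no hydrogen. C9 is doubly bonded to C6, and C6 is doubly bonded to an oxygen atom without a label. In `CC(C)C=[C:7]=[O:3]`, isopropylketene, the carbon next to C7 carries one hydrogen and an isopropyl group. C7 is doubly bonded to that carbon and also to O3.

As drawn, from left to right, this step is a [2+2] cycloaddition of two ketenes to a 4-alkylidene beta-lactone (the diketene type).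

Four atoms react: C9 and C6 of dimethylketene, C7 and O3 of isopropylketene. Two bonds form. In C9-C7, the carbon with the two methyl groups binds the middle carbon of isopropylketene. In C6-O3, the middle carbon of dimethylketene binds the oxygen of isopropylketene. C9-C6 drops to a single bond. C7-O3 drops to a single bond. The methyl groups, the isopropyl group and its neighbouring hydrogen take no part in these bond changes as drawn.

The product holds a new four-membered ring of C7, C9, C6 and O3. In this ring, C9 is a carbon bearing its two methyl groups, C6 is a carbonyl carbon that keeps the unlabelled oxygen, and O3 is the ring oxygen between C6 and C7. C7 bears a double bond outside the ring, to the carbon with the hydrogen and the isopropyl group.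

In this class two molecules meet at the saddle point; level, geometries and harmonic frequencies: B3LYP-D3(BJ)/def2-SVP; ideal gases, 298.15 K, 1 atm each; barriers count from the separated molecules. Added here are the changes in zero-point energy and thermal enthalpy and the entropy term, which is minus the temperature times the change in entropy. The barrier goes from 15.5 kcal/mol in electronic energy to 29.3 kcal/mol in free energy: by +13.8 kcal/mol. The entropy term alone comes to +13.2 kcal/mol: at the saddle point two molecules move as one unit, and free motion has turned into vibration. Four in five of 272 counted reactions of the class show a correction from +13.1 kcal/mol to +14.9 kcal/mol, median +14.0 kcal/mol; here it lies inside that range. What to try on a further reaction of the class: add 14.0 kcal/mol, allow a margin of 0.9 kcal/mol; at least four cases in five stayed inside that. 15.5 kcal/mol plus 14.0 kcal/mol makes 29.5 kcal/mol; computed: 29.3 kcal/mol; the gap, 0.2 kcal/mol, lies inside the margin.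

How often such an estimate holds was counted on some computed cases of the class; for further cases it may hold less often.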